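How high is the barrier of the step `CC(C)[S@:3](=[O:2])[S:6][CH2:4]c1cccc(C#N)c1>>CC(C)[S:3][OH:2].N#Cc1cccc([CH:4]=[S:6])c1`, and what does that number depend on when the kind of energy, the level and the medium are varied?

The sulfur S3 carries the isopropyl group and the doubly bonded oxygen O2, and it is joined to a second sulfur, S6. S6 is joined to the benzylic carbon C4, which bears H4 and a benzene ring with a cyano group in the meta position. Read across the arrow, H4-C4 and S6-S3 break, H4-O2 forms, S3-O2 drops to a single bond and C4-S6 rises to a double bond. The step drawn here, read from left to right, is a syn elimination of a thiosulfinate over five centres, giving a thiocarbonyl compound and a sulfenic acid.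

From the structures one would expect H4 to move readily, since the new thiocarbonyl would be conjugated with the ring. The forecaster reasoned that the weak S6-S3 bond would make the step easier than the matching sulfoxide elimination. The forecaster judged that the new carbon-sulfur pi bond would be weak even with conjugation. It expected the step to be uphill in electronic energy.

From here on, energies are given in electronic energy at ωB97M-V/def2-TZVP//B3LYP-D3(BJ)/def2-SVP in the gas phase and a barrier is counted from the reactant at its lowest located minimum, unless something else is named. The step faces a 25.3 kcal/mol barrier above the reactant at its lowest located minimum, in electronic energy at ωB97M-V/def2-TZVP//B3LYP-D3(BJ)/def2-SVP in the gas phase. On the height of the saddle point, the blind forecast of 26.0 kcal/mol for the barrier in electronic energy above the reactant at its lowest located minimum at ωB97M-V/def2-TZVP//B3LYP-D3(BJ)/def2-SVP in the gas phase came out 0.7 kcal/mol too high, which counts as a hit.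

The kinds of energy come next. The calculation has a 21.7 kcal/mol barrier above the reactant at its lowest located minimum, in electronic energy with zero-point energy at ωB97M-V/def2-TZVP//B3LYP-D3(BJ)/def2-SVP in the gas phase. The enthalpy of activation is the difference in enthalpy between the saddle point and the reactant, with zero-point and thermal energy included alongside the electronic energy. That scale shows a 21.5 kcal/mol barrier above the reactant at its lowest located minimum, in enthalpy at ωB97M-V/def2-TZVP//B3LYP-D3(BJ)/def2-SVP in the gas phase. The treatment of the low modes brings a 21.8 kcal/mol barrier above the reactant at its lowest located minimum, in free energy (low modes after Grimme, 1 atm) at ωB97M-V/def2-TZVP//B3LYP-D3(BJ)/def2-SVP in the gas phase. Its partner at the other standard state is a 21.8 kcal/mol barrier above the reactant at its lowest located minimum, in free energy (low modes after Grimme, 1 M) at ωB97M-V/def2-TZVP//B3LYP-D3(BJ)/def2-SVP in the gas phase.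

Now the level of theory, on unchanged geometries: with the saddle point and the minima on both sides kept as optimised at B3LYP-D3(BJ)/def2-SVP, the barrier in electronic energy above the reactant at its lowest located minimum in the gas phase comes to 16.0 kcal/mol at B3LYP-D3(BJ)/def2-SVP, 23.1 kcal/mol at M06-2X/def2-TZVP, 15.6 kcal/mol at PBE0-D3(BJ)/def2-SVP, 19.2 kcal/mol at ωB97X-D/def2-SVP and 25.3 kcal/mol at ωB97M-V/def2-TZVP. Against the geometry's own level, from B3LYP-D3(BJ)/def2-SVP to M06-2X/def2-TZVP//B3LYP-D3(BJ)/def2-SVP the barrier, counted from the reactant at its lowest located minimum, rises by 7.1 kcal/mol; both barriers are in electronic energy in the gas phase.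

A continuum solvent comes last. The barrier, counted from the reactant at its lowest located minimum, moves by 0.2 kcal/mol on the way from the gas phase into the SMD (solvation model based on density) continuum model of acetonitrile, at B3LYP-D3(BJ)/def2-SVP, in electronic energy: the two values count as about the same.

The path closes with a 15.8 kcal/mol reaction energy between the minima at the two ends of the path, in electronic energy at ωB97M-V/def2-TZVP//B3LYP-D3(BJ)/def2-SVP in the gas phase. The blind forecast of 10.0 kcal/mol for the reaction energy in electronic energy between the separate, relaxed molecules of the two sides at ωB97M-V/def2-TZVP//B3LYP-D3(BJ)/def2-SVP in the gas phase came out 11.0 kcal/mol too low.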